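The forecaster could see the structures, the bonds that change, the level and the medium. It could see no number of the calculation: no length and no energy. So what can be read from the drawing alone? The step as drawn is `C[CH:7](C)[S:1][S@@:5](c1ccco1)=[O:9]>>C[C:7](C)=[S:1].c1coc([S:5][OH:9])c1`. As drawn, from left to right, this step is a syn elimination of a thiosulfinate over five centres, giving a thiocarbonyl compound and a sulfenic acid.

Start with the connections. C7 carries two methyl groups and H7, and it is bound to S1. S1 is bound to S5, which carries O9 and a furan ring. Reading across the arrow, H7-O9 forms, while H7-C7 and S1-S5 break. C7-S1 rises to a double bond and S5-O9 drops to a single bond. The drawing leaves three things open: how high the step is, how long the bonds are at the saddle point, and how far each change has gone there.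

The forecaster pictured O9 reaching back across a ring of five atoms to take H7 from C7 as S1-S5 cleaved. The forecaster reasoned that a sulfur-sulfur bond was weak and long. It reasoned that a sulfinyl oxygen was a reasonably good internal base. The forecaster concluded that both features should ease the barrier. It guessed a figure from them. It expected H7 to stand roughly midway between C7 and O9. The forecaster expected S1-S5 to be stretched but still unbroken at the saddle point. It guessed a length for H7-C7 and one for S1-S5. The forecaster concluded that both changes should be partial at that point and that neither should be nearly complete. A central transition state should then result.

Now each of these has to be tested, and the height comes up for testing before anything else. Unless something else is named, an energy here is an electronic energy at ωB97M-V/def2-TZVP on geometries from B3LYP-D3(BJ)/def2-SVP in the gas phase and a barrier is counted from the reactant at its lowest located minimum. Does the answer depend on the method? In the calculation, the barrier in electronic energy above the reactant at its lowest located minimum in the gas phase, always with the saddle point and the minima on both sides as optimised at B3LYP-D3(BJ)/def2-SVP, comes to 16.7 kcal/mol at B3LYP-D3(BJ)/def2-SVP, 21.2 kcal/mol at B3LYP-D3(BJ)/6-31G(d), 23.2 kcal/mol at M06-2X/6-31G(d), 17.5 kcal/mol at PBE0-D3(BJ)/def2-SVP and 29.9 kcal/mol at ωB97M-V/def2-TZVP. The blind forecast of 29.0 kcal/mol for the barrier in electronic energy above the reactant at its lowest located minimum at ωB97M-V/def2-TZVP//B3LYP-D3(BJ)/def2-SVP in the gas phase came out 0.9 kcal/mol too low, which counts as a hit.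

How do the two sides of the step compare? The full step carries a reaction energy of 12.0 kcal/mol at ωB97M-V/def2-TZVP//B3LYP-D3(BJ)/def2-SVP in the gas phase, in electronic energy, between the separate, relaxed molecules of the two sides.

Is the stationary point a true saddle? The optimised structure has a single imaginary frequency of 1279i cm-1. What moves in that mode? H7-O9 makes up 49% of the stretching of the three forming and breaking bonds in the imaginary mode, H7-C7 makes up 51% of the stretching of the three forming and breaking bonds in the imaginary mode and S1-S5 makes up 0% of the stretching of the three forming and breaking bonds in the imaginary mode.

Next, the bond that H7 leaves. The path starts with H7-C7 measuring 1.10 Å at the reactant end of the path and passes through H7-C7 measuring 1.35 Å at the transition state. The forecast of 1.35 Å for H7-C7 came out exactly right, which counts as a hit.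

And the sulfur-sulfur bond? The path opens with S1-S5 measuring 2.21 Å at the reactant end of the path and passes through S1-S5 measuring 2.64 Å at the transition state. The forecast of 2.60 Å for S1-S5 came out 0.04 Å too short, which counts as a hit.

What of the bond that H7 is heading for? Along the path stand H7-O9 measuring 1.25 Å and then H7-O9 measuring 0.99 Å at the product end of the path. The ring needs one more measure, and the calculation has an angle H7-C7-S1-S5 of -3° at the transition state.

Lengths of different bonds cannot be compared directly, so another measure is needed. By bond order is meant the Wiberg bond order in the IAO basis, by charge the IAO charge, at B3LYP-D3(BJ)/def2-SVP. At the saddle point the calculation has a bond order of 0.43 for H7-O9 at the transition state, a bond order of 0.44 for H7-C7 and a bond order of 0.36 for S1-S5. Beside them stand a bond order of 1.33 for C7-S1 and a bond order of 1.10 for S5-O9.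

Where does the charge go? For S5 the path has S5 with a charge of 1.00 e at the reactant end of the path and S5 with a charge of 0.73 e at the transition state. For O9 it has O9 with a charge of -0.81 e at the reactant end of the path and O9 with a charge of -0.65 e at the transition state.

One question remains: how far has each bond come? H7-O9 has made 54% of its change in bond order, H7-C7 has made 51% of its change in bond order and S1-S5 has made 52% of its change in bond order. The three forming and breaking bonds have made 52% of their change in bond order on average, with a synchronicity of 0.98 at the transition state. Along the path H7-O9 and H7-C7 change together. The path has a single stage. The blind forecast that the transition state would be central holds: the saddle point is central.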